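`C1O[C@@H:5]2[CH2:6][CH2:8][C@H:2]12`

The bonds that have to change are C8-C6, C5-C2, C8-C2 and C6-C5, in the step `C1O[C@@H:5]2[CH2:6][CH2:8][C@H:2]12>>C(O[CH:5]=[CH2:6])[CH:2]=[CH2:8]`. The class of this step gathers steps that start from one molecule, drawn from two public data sets and recomputed alike, in each of which, as here, two carbon-carbon bonds break and two carbon-carbon single bonds become double bonds. Of a structure only the changing bonds, and which of them have an atom in common, decide on membership; 10 non-hydrogen atoms is the largest member's size.

What is the starting molecule? It is a bicycle of six non-hydrogen atoms, five carbons and one oxygen, built from two four-membered rings that share the C5-C2 bond. One ring is all carbon and runs through C5, C6, C8 and C2. The other holds C5, C2, the oxygen and an unlabelled methylene carbon.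

What sits at the reacting atoms? C5 bears one hydrogen and the oxygen. C2 bears one hydrogen and the unlabelled methylene carbon. C6 and C8 are methylene carbons, each with two hydrogens.

Which bonds break? C8-C6 breaks on the side of the carbocycle, and C5-C2, the bond shared by the two rings, breaks in the same step. At the saddle point the reacting atoms C2, C5, C6 and C8 form a ring of four atoms.

What is new in the product? C8-C2 rises to a double bond, and C6-C5 rises to a double bond. The product is an open chain, allyl vinyl ether: C5 and C6 form its vinyl group on the oxygen, and C2 and C8 form the alkene end of its allyl group.

Both barriers are electronic energies in the gas phase, counted from the minimum at the reactant end of the path, on geometries from B3LYP-D3(BJ)/def2-SVP.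

At B3LYP-D3(BJ)/def2-SVP this step's barrier is 77.6 kcal/mol, at ωB97M-V/def2-TZVP 79.5 kcal/mol: a move by +1.9 kcal/mol. The 67 steps of its class computed alike show +4.6 kcal/mol in the median for that change, eight of ten between +2.3 kcal/mol and +6.7 kcal/mol: this step lies under the lower end of that span. What carries over to a next step computed alike is the barrier at B3LYP-D3(BJ)/def2-SVP plus the class's median, with an allowance of 2.3 kcal/mol, as an estimate of the barrier at ωB97M-V/def2-TZVP: in the class itself that held for eight of ten or more of the steps. Left as it stands, this step's 77.6 kcal/mol at B3LYP-D3(BJ)/def2-SVP lies 1.9 kcal/mol from its barrier at ωB97M-V/def2-TZVP; the sum with the median, 82.2 kcal/mol, is 2.7 kcal/mol off, outside the allowance; on this step the median added makes the miss larger, not smaller. The 67 steps counted include this step.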